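Start with what sits on the reacting atoms in `[CH:6]#[N+:4][O-:3].C[CH:1]=[S:8]>>C[C@@H:1]1[O:3][N:4]=[CH:6][S:8]1`: beyond hydrogens, the one group is the methyl group on C1. As drawn, from left to right, this step is a 1,3-dipolar cycloaddition of a nitrile oxide to a thiocarbonyl group. On the left stand two small molecules. The nitrile oxide has a triple bond between C6 and N4, with a formal plus charge on N4 and a formal minus charge on O3. The thiocarbonyl partner has a double bond between C1 and S8. On the right stands one molecule, `C[C@@H:1]1[O:3][N:4]=[CH:6][S:8]1`, a ring of five atoms, C1, O3, N4, C6 and S8, with no formal charges. Each end of the nitrile oxide takes one atom of the thiocarbonyl group: the new bond C6-S8 forms at one end, and the new bond O3-C1 forms at the other. No bond breaks as drawn. S8-C1 drops to a single bond, and C6-N4 is drawn as a double bond in the ring. C1 is a stereocentre in the product, and the drawing gives one hand of it. Geometries, harmonic frequencies and energies are all computed at B3LYP-D3(BJ)/def2-SVP in the gas phase; both reaction energies are taken between the separate, relaxed molecules of the two sides, the reactant side's energy being taken off the product side's; the class is one in which two molecules become one. In electronic energy the reaction energy is -41.9 kcal/mol, with zero-point energy -37.0 kcal/mol: this step's correction comes to +4.9 kcal/mol. Zero-point energy is what vibrations hold even at absolute zero; one molecule made from two has more vibrations than the two had together. Whatever the class, over 22,029 computed steps in which two molecules become one, the largest with 28 non-hydrogen atoms, +4.5 kcal/mol is the median correction, and from +3.4 kcal/mol to +5.6 kcal/mol lie four in five; where no class is known, add 4.5 kcal/mol to the electronic reaction energy and keep a margin of 1.1 kcal/mol. That margin comes from the classes counted, most of them cycloadditions, and holds less often outside them. The 71 steps counted for this class have their median correction at +3.1 kcal/mol, and four in five of the corrections lie between +2.5 kcal/mol and +4.1 kcal/mol; the step told here stands over that range. The class's rule gives a further step's reaction energy with zero-point energy as its electronic reaction energy plus 3.1 kcal/mol, give or take 1.0 kcal/mol, as far as that range reaches from the median; what the margin covers is the correction's spread, not the error of a reaction energy. On this step, by the count of molecules alone, -41.9 kcal/mol plus 4.5 kcal/mol gives -37.4 kcal/mol, 0.4 kcal/mol from the computed -37.0 kcal/mol: inside the count's margin of 1.1 kcal/mol. The class's rule yields -41.9 kcal/mol plus 3.1 kcal/mol, that is -38.8 kcal/mol, and leaves 1.8 kcal/mol to the computed -37.0 kcal/mol: outside the class's margin of 1.0 kcal/mol; of the two the rule by the count of molecules lands nearer.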